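The question is which bonds change in the step `[CH3:7][OH:9].CCOC[CH:6]=[O:5]>>[CH2:7]=[O:9].CCOC[CH2:6][OH:5]`, and what barrier two kinds of calculation give it, set beside the other steps of its class.

The reacting atoms sit in two small molecules. `[CH3:7][OH:9]` is methanol: C7 bears H7 and two other hydrogens and is joined to O9, which bears H9. No carbon group sits on C7. `CCOC[CH:6]=[O:5]` is ethoxyacetaldehyde: C6 is the aldehyde carbon, double-bonded to O5, and it bears one hydrogen and a methylene group. That methylene group carries the ethoxy group, whose oxygen stands two bonds from C6.

As drawn, from left to right, this step is an uncatalysed transfer of two hydrogens from an alcohol to a carbonyl group.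

Six named atoms take part: C7, O9, H7 and H9 from methanol, and C6 and O5 from the aldehyde. Methanol loses one hydrogen from carbon and one from oxygen: H7-C7 breaks and O9-H9 breaks. The aldehyde receives each of them at the atom of the same element: H7-C6 forms and H9-O5 forms. In the same step, C7-O9 rises to a double bond and C6-O5 drops to a single bond. The two other hydrogens on C7 stay where they are, and so do the hydrogen on C6, the methylene group and the ethoxy group; none of their bonds changes.

The products are `[CH2:7]=[O:9]`, formaldehyde, with its new double bond between C7 and O9, and `CCOC[CH2:6][OH:5]`, an alcohol that keeps the ethoxy group, in which C6 now bears two hydrogens and O5 bears the former H9 as a new hydroxyl group.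

Gas phase, electronic energies, barriers from the separated molecules; the geometries come from B3LYP-D3(BJ)/def2-SVP. This step's barrier is 24.6 kcal/mol at B3LYP/def2-SVP and 20.5 kcal/mol at B3LYP-D3(BJ)/def2-SVP: it moves by -4.1 kcal/mol. Among the 92 steps of its class computed alike the median move is -5.1 kcal/mol; between -6.5 kcal/mol and -4.1 kcal/mol lie eight of ten: this step lies at the upper edge of that span. In eight of ten or more of these steps the class's median, added to the barrier at B3LYP/def2-SVP, gave the barrier at B3LYP-D3(BJ)/def2-SVP to within 1.4 kcal/mol: on a next step of the class computed alike allow for that much. On this step itself 24.6 kcal/mol with the median added gives 19.5 kcal/mol, 1.0 kcal/mol from the 20.5 kcal/mol at B3LYP-D3(BJ)/def2-SVP: within that allowance; with nothing added the two barriers lie 4.1 kcal/mol apart; this step is itself among the 92 steps counted. B3LYP-D3(BJ)/def2-SVP puts this step's barrier too low: on the same geometries ωB97M-V/def2-TZVP gives 30.1 kcal/mol.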